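`Fc1ccccc1[C:7]#[N+:6][N-:8][C:4](C1CC1)=[O:5]`

How does this open chain of atoms close to a ring, and how much energy does that take?

Let us begin with the bonds. One bond has to be made, C7-O5, and the drawing marks none to be broken. Here is the reaction as drawn, with the reacting atoms labelled: `Fc1ccccc1[C:7]#[N+:6][N-:8][C:4](C1CC1)=[O:5]>>Fc1ccccc1-[c:7]1[o:5][c:4](C2CC2)[n:8][n:6]1`. As drawn, from left to right, this step is a ring closure of an N-acyl nitrile imine to a 1,3,4-oxadiazole.

Read the left side atom by atom. C7 carries the fluorophenyl ring and is drawn with a triple bond to N6. N6 bears a formal positive charge and its neighbour N8 a formal negative charge. N8 is joined to the carbonyl carbon C4, which carries the cyclopropyl group and is drawn with a double bond to O5. So C7, N6, N8, C4 and O5 make up an open chain, with C7 at one end and O5 at the other.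

On the right side those two ends are bonded and the formal charges are gone. The product holds a five-membered ring with two nitrogens and one oxygen, and the fluorophenyl ring and the cyclopropyl group stay on it as substituents. In that ring C7-N6 drops from a triple to a double bond, C4-O5 drops to a single bond and N8-C4 gains double-bond character.

Two conventions come in here. Energies are given in electronic energy at B3LYP-D3(BJ)/def2-SVP in the gas phase and a barrier is counted from the minimum at the reactant end of the path, unless something else is named. In the same way, the charges are IAO charges and the bond orders are of Wiberg's kind, in the IAO basis.

Now follow the path from the reactant end, and keep your eye on C7 and O5, the two atoms that have to bond. At 26% of the stretch of the path in which the bonds change, the electronic energy at B3LYP-D3(BJ)/def2-SVP in the gas phase is 6.4 kcal/mol above the minimum at the reactant end of the path, with C7-O5 at 2.35 Å (bond order 0.18).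

How high is the climb? It comes out as a 6.5 kcal/mol barrier at B3LYP-D3(BJ)/def2-SVP in the gas phase, in electronic energy, above the minimum at the reactant end of the path, with a 5.0 kcal/mol barrier at ωB97M-V/def2-TZVP//B3LYP-D3(BJ)/def2-SVP in the gas phase, in electronic energy, above the minimum at the reactant end of the path beside it.

Where does the transition state lie? 32% of the stretch of the path in which the bonds change lies before the transition state.

And how far along its way is the new bond there? Early or late is judged here by the bond order: the forming bond has come 17% of its way at the transition state (early under 40%, late over 60%), which makes it early; the place on the way, in per cent of the stretch, is a second measure.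

The path runs in one stage.

Which place on the path marks the middle of the change in C7-O5? C7-O5 is half changed at 64% of the stretch of the path in which the bonds change.

Stay with C7-O5 and look at the next point. At 73% of the stretch of the path in which the bonds change, the electronic energy at B3LYP-D3(BJ)/def2-SVP in the gas phase is 2.4 kcal/mol below the minimum at the reactant end of the path, with C7-O5 at 1.80 Å (bond order 0.67).

From the point at 73% of that stretch the energy has 26.6 kcal/mol yet to fall to the minimum at the product end of the path. The step as a whole comes to a -29.0 kcal/mol reaction energy at B3LYP-D3(BJ)/def2-SVP in the gas phase, in electronic energy, between the minima at the two ends of the path. This step's reaction energy is better taken from ωB97M-V/def2-TZVP, which on the same geometries gives -38.4 kcal/mol.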